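The drawing `O=C1CC[N+:7](=[CH2:5])[N-:1]1.C/[CH:2]=[CH:8]\OC(F)(F)F>>C[C@@H:2]1[N:1]2C(=O)CC[N:7]2[CH2:5][C@@H:8]1OC(F)(F)F` is where I start, with the groups sitting on the atoms that have to react. On the left stands a five-membered ring in which N1 carries the negative charge and has the ring carbonyl right beside it, while N7 carries the positive charge and holds C5, a methylene end, by a double bond. On the alkene, C2 bears a methyl group and C8 bears a trifluoromethoxy group. Reading across the drawing, two bonds form: C5-C8 and N1-C2. C5-N7 drops to a single bond, and C8-C2 drops to a single bond too. The product has two five-membered rings that share both nitrogens, with the methyl group on C2 and the trifluoromethoxy group on C8.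

The step drawn here, read from left to right, is a 1,3-dipolar cycloaddition of an azomethine imine to an alkene.

The calculation locates an exo transition state for this step. That saddle point and the minima on both sides were optimised at B3LYP-D3(BJ)/def2-SVP in the gas phase, and every other level here is a single point on those same structures. Before I plan around any figure, I have three questions. How high is the barrier? What does the reaction energy come to? How far does each figure shift when the level changes?

For the figures that come next, unless something else is named, an energy here is an electronic energy at B3LYP-D3(BJ)/def2-SVP in the gas phase and a barrier is counted from the separated molecules. The step carries a 5.3 kcal/mol barrier in electronic energy above the separated molecules at B3LYP-D3(BJ)/def2-SVP in the gas phase. The whole reaction comes with a -42.5 kcal/mol reaction energy in electronic energy between the separate, relaxed molecules of the two sides at B3LYP-D3(BJ)/def2-SVP in the gas phase.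

Now I change the level and leave the structures alone. The next single point gives a 6.5 kcal/mol barrier in electronic energy above the separated molecules at M06-2X/6-31G(d)//B3LYP-D3(BJ)/def2-SVP in the gas phase. For the whole reaction, the same single point comes to a -48.5 kcal/mol reaction energy in electronic energy between the separate, relaxed molecules of the two sides at M06-2X/6-31G(d)//B3LYP-D3(BJ)/def2-SVP in the gas phase. Going from B3LYP-D3(BJ)/def2-SVP to M06-2X/6-31G(d)//B3LYP-D3(BJ)/def2-SVP, in electronic energy in the gas phase, raises the barrier, counted from the separated molecules, by 1.2 kcal/mol.

Then the basis set changes and the rest of the method stays. This last single point gives an 11.4 kcal/mol barrier in electronic energy above the separated molecules at M06-2X/def2-TZVP//B3LYP-D3(BJ)/def2-SVP in the gas phase. The whole reaction now comes to a -41.4 kcal/mol reaction energy in electronic energy between the separate, relaxed molecules of the two sides at M06-2X/def2-TZVP//B3LYP-D3(BJ)/def2-SVP in the gas phase. Going from B3LYP-D3(BJ)/def2-SVP to M06-2X/def2-TZVP//B3LYP-D3(BJ)/def2-SVP, in electronic energy in the gas phase, raises the barrier, counted from the separated molecules, by 6.1 kcal/mol.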